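In `[CH:3]#[N+:6][NH-:8]` the chain runs C3, N6, N8. C3 is a terminal carbon with one hydrogen on it and a triple bond to N6, N6 carries the formal positive charge and bears no hydrogen, and N8 carries the formal negative charge and one hydrogen. In `CCC[C:7]#[C:9]C` a triple bond joins C7 and C9, and neither carbon has a hydrogen: a propyl group sits on C7 and a methyl group on C9.

The product is `CCC[c:7]1[nH:8][n:6][cH:3][c:9]1C`, which holds a ring of five atoms. That ring runs from C3 through N6, N8, C7 and C9 and back to C3. Two bonds form, C3-C9 and N8-C7, and C3-N6, N6-N8 and C9-C7 remain links of the ring. The methyl group now stands on C9, beside C3 with its hydrogen, and the propyl group stands on C7, beside N8 with its hydrogen. As drawn, from left to right, this step is a 1,3-dipolar cycloaddition of a nitrile imine to an alkyne.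

The drawing leaves the energies open, and also how the atoms stand along the way. For these the path has to be followed from the reactant end toward the product end. Here the level is B3LYP-D3(BJ)/def2-SVP in the gas phase, energies are told in electronic energy and a barrier is measured from the complex of the two partners, save where something else is named. The bond orders are of Wiberg's kind, in the IAO basis and the charges are IAO charges.

Where does the transition state lie on the path? The transition state comes at 20% of the stretch of the path in which the bonds change. The pairs to look at there are C3 with C9 and N8 with C7, and in the calculation at 20% of the stretch of the path in which the bonds change, the electronic energy at B3LYP-D3(BJ)/def2-SVP in the gas phase is 15.3 kcal/mol above the complex of the two partners, with C3-C9 at 2.29 Å (bond order 0.24), N8-C7 at 2.47 Å (0.18).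

How high is the climb to that transition state? The calculation gives a 15.3 kcal/mol barrier at B3LYP-D3(BJ)/def2-SVP in the gas phase, in electronic energy, above the complex of the two partners. Beside it stands a 16.7 kcal/mol barrier at ωB97M-V/def2-TZVP//B3LYP-D3(BJ)/def2-SVP in the gas phase, in electronic energy, above the complex of the two partners.

How far have C3-C9 and N8-C7 come at the transition state, counted in bond order? The two forming bonds have made 16% of their change in bond order at the transition state, on average: by that measure (under 40% early, over 60% late) it is early; where it lies on the way, in per cent of the stretch, is another measure.

What do the same two bonds, C3-C9 and N8-C7, look like in the stretch beyond the transition state, close to where the changes run out? The calculation finds that at 97% of the stretch of the path in which the bonds change, the electronic energy at B3LYP-D3(BJ)/def2-SVP in the gas phase is 79.7 kcal/mol below the complex of the two partners, with C3-C9 at 1.45 Å (bond order 1.24), N8-C7 at 1.47 Å (1.16). At 97% of that stretch the path is not yet at its end: the energy there lies 20.3 kcal/mol above the minimum at the product end of the path. The step has a reaction energy of -100.0 kcal/mol at B3LYP-D3(BJ)/def2-SVP in the gas phase, in electronic energy, between the minima at the two ends of the path.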